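I start with what is drawn. The reactant is `C[CH:4]([OH:8])[O:2][C:6](=O)[CH:9](O)O`. C4 carries a methyl group, the hydroxyl oxygen O8 and the ester oxygen O2. O8 bears H8. O2 leads on to the carbonyl carbon C6. C6 is joined to C9, and C9 carries two hydroxyl groups and one hydrogen of its own.

Now the products: `O[CH2:9]O`, `C[CH:4]=[O:8]` and `O=[C:6]=[O:2]`. One molecule gives three fragments. I list the bonds. O8-H8 breaks. C4-O2 breaks. C9-C6 breaks. C9-H8 forms. C4-O8 rises to a double bond, and so an aldehyde is left. C6-O2 rises to a double bond, and so carbon dioxide is left. I trace the reacting atoms: H8, O8, C4, O2, C6, C9, and round to H8 again. That is a ring of six atoms at the transition state.

What would one expect from the structures alone? The forecaster reasoned that O8 pushes electrons toward C4 and expels O2. It reasoned that C9 takes up a proton poorly, so the hydrogen transfer should come behind the other changes. The forecaster expected C4-O2 to give way before C9-C6 does. It pictured one transition state but a path in two stages, with the loosening of the carbon-oxygen bond expected as the opening stage, and the loss of carbon dioxide coupled to the proton transfer expected as the closing one. The forecaster thought the transition state would be central. For the barrier, the forecaster argued that proton delivery to carbon is costly and that the gas phase should offer the polarised transition state nothing.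

Now I walk the path. Two conventions come in here. For the energies, unless something else is named, an energy here is an electronic energy at B3LYP-D3(BJ)/def2-SVP in the gas phase, and a barrier is counted from the minimum at the reactant end of the path. For the bonds, charges are IAO charges and bond orders are Wiberg bond orders in the IAO basis.

I stop near the middle and look at all four bonds of the ring that form or break: at 49% of the stretch of the path in which the bonds change the electronic energy at B3LYP-D3(BJ)/def2-SVP in the gas phase is 60.7 kcal/mol above the minimum at the reactant end of the path, with C9-H8 at 1.63 Å (bond order 0.16), O8-H8 at 1.04 Å (0.63), C4-O2 at 2.02 Å (0.36), C9-C6 at 2.09 Å (0.50). Where is the top from there? In the calculation the transition state lies at 58% of the stretch of the path in which the bonds change. On that position, the blind forecast that the transition state would be central holds: judged by how far the bond changes have come, the transition state is central.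

How high is the top? The path's own summit is a barrier of 63.1 kcal/mol in electronic energy above the minimum at the reactant end of the path at B3LYP-D3(BJ)/def2-SVP in the gas phase. A single-point energy on the same geometry yields a barrier of 69.6 kcal/mol in electronic energy above the minimum at the reactant end of the path at ωB97M-V/def2-TZVP//B3LYP-D3(BJ)/def2-SVP in the gas phase. The blind forecast of 42.0 kcal/mol for the barrier in electronic energy above the minimum at the reactant end of the path at B3LYP-D3(BJ)/def2-SVP in the gas phase lies 21.1 kcal/mol under the calculated value.

Next the sequence. I take the two bonds to H8 as a pair: along the path O8-H8 and C9-H8 change together. Then I set the carbon-oxygen bond against the new bond to hydrogen: along the path C4-O2 changes before C9-H8. The two heavy-atom bonds remain. I give each its own mark. C4-O2 reaches half of its change at 43% of the stretch of the path in which the bonds change. C9-C6 reaches half of its change at 53% of that stretch. As for these two bonds, the blind forecast that C4-O2 would change before C9-C6 along the path has the numbers leaning in its favour: they put C4-O2 ahead, though not by enough on every measure for a firm call.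

And the number of stages? The forecast that the path would run in two stages does not hold: the path has a single stage.

I finish at the product end and look at where the three fragments stand: at 100% of the stretch of the path in which the bonds change the electronic energy at B3LYP-D3(BJ)/def2-SVP in the gas phase is 21.0 kcal/mol above the minimum at the reactant end of the path, with C9-H8 at 1.11 Å (bond order 0.85), O8-H8 at 1.84 Å (0.03), C4-O2 at 2.22 Å (0.05), C9-C6 at 2.55 Å (0.03).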